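The forecaster could see the two structures, the bonds that change, the level, the medium and what was asked. It could see no number of the calculation. The step before it was this: `C/[N:5]=[CH:1]/[CH:6]=[CH:2]\[O:8][C:3](=O)c1c(F)c(F)c(F)c(F)c1F>>C[N:5](/[CH:1]=[CH:6]\[CH:2]=[O:8])[C:3](=O)c1c(F)c(F)c(F)c(F)c1F`.

What is drawn on each side? On the left, N5 carries a methyl group and is double-bonded to C1, C1 is joined to C6, C6 is double-bonded to C2, and C2 is bonded to O8. O8 carries the acyl carbon C3, which bears a carbonyl oxygen and a pentafluorophenyl ring. On the right, C3 is bonded to N5, and O8 is the oxygen of an aldehyde group at C2. So N5-C3 forms and O8-C3 breaks. Along the chain between them, N5-C1 and C6-C2 drop to single bonds, and C1-C6 and C2-O8 rise to double bonds. The step drawn here, read from left to right, is a 1,5-shift of an acyl group from oxygen to nitrogen.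

How high would the barrier be? The forecaster pictured N5 attacking C3 while O8 let go, with the push and the pull relayed through the double bonds. It reasoned that the pentafluorophenyl ring would make C3 a good electrophile and would ease the way to a tetrahedral C3. It judged that the imine nitrogen would be a modest nucleophile. It expected a concerted transfer with no solvent to assist charge separation, and it thought a figure for the barrier could be set on that picture.

What should the transition state look like? C3 should be roughly tetrahedral there. The forecaster expected the forming nitrogen-carbon bond to be still long, and it expected the breaking oxygen-carbon bond to be stretched. It reasoned that the bond to oxygen would lag the new bond somewhat, and that both would be well advanced. The forecaster reasoned that the product would gain from its amide group and its conjugated aldehyde. The forecaster concluded that this gain and the need to build a real bond to a modest nucleophile would balance in a central transition state.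

What does the calculation say of the energies? The level is ωB97M-V/def2-TZVP//B3LYP-D3(BJ)/def2-SVP in the gas phase and the energies are given in electronic energy, unless something else is named; a barrier is counted from the minimum at the reactant end of the path. Across the step, the calculation gives a reaction energy of -6.7 kcal/mol in electronic energy between the minima at the two ends of the path at ωB97M-V/def2-TZVP//B3LYP-D3(BJ)/def2-SVP in the gas phase.

And the climb itself? With the saddle point and the minima on both sides kept as optimised at B3LYP-D3(BJ)/def2-SVP, the barrier in electronic energy above the minimum at the reactant end of the path in the gas phase comes to 6.5 kcal/mol at B3LYP-D3(BJ)/def2-SVP, 7.4 kcal/mol at B3LYP-D3(BJ)/6-31G(d), 8.7 kcal/mol at M06-2X/6-31G(d), 8.7 kcal/mol at M06-2X/def2-TZVP and 8.3 kcal/mol at ωB97M-V/def2-TZVP. The blind forecast of 24.0 kcal/mol for the barrier in electronic energy above the minimum at the reactant end of the path at ωB97M-V/def2-TZVP//B3LYP-D3(BJ)/def2-SVP in the gas phase was 15.7 kcal/mol too high.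

How long are the two changing bonds on the way over? On the oxygen side the path opens with an O8-C3 distance of 1.37 Å at the reactant end of the path. The calculation then has an O8-C3 distance of 1.51 Å at the transition state. The forecast of 1.65 Å for O8-C3 was 0.14 Å too long, which counts as a hit. On the nitrogen side the optimised structure has an N5-C3 distance of 1.87 Å. The forecast of 1.95 Å for N5-C3 was 0.08 Å too long, which counts as a hit. The path closes on this side with an N5-C3 distance of 1.40 Å at the product end of the path.

Where do the bonds of the chain stand at that point? Charges are IAO charges and bond orders are Wiberg bond orders in the IAO basis, at B3LYP-D3(BJ)/def2-SVP. The optimised structure has N5-C1 with a bond order of 1.67 at the transition state and C1-C6 with a bond order of 1.21. The other end of the chain has C6-C2 with a bond order of 1.59 and C2-O8 with a bond order of 1.22.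

And the charges on the atoms of the two changing bonds? The calculation pairs N5 with a charge of -0.27 e at the reactant end of the path with N5 with a charge of -0.17 e at the transition state. On the oxygen side stands O8 with a charge of -0.31 e at the reactant end of the path beside O8 with a charge of -0.33 e at the transition state. On the acyl side stands C3 with a charge of 0.53 e at the reactant end of the path beside C3 with a charge of 0.50 e at the transition state.

How far have the two drawn bonds come? The optimised structure has N5-C3 with a bond order of 0.44 and O8-C3 with a bond order of 0.73. N5-C3 has covered 39% of the way to its product bond order, and O8-C3 has covered 26% of the way to its product bond order. Over the pair, the two forming and breaking bonds have made 33% of their change in bond order on average. Concerning the place of the saddle point along the path, the blind forecast that the transition state would be central does not hold: this is an early transition state.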